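Seeing `C[CH:6]=[N+:1]=[N-:7].COc1ccccc1C[C:2]#[CH:4]>>COc1ccccc1C[C:2]1=[CH:4][N:7]=[N:1][C@H:6]1C`, the forecaster reasoned that C6 would be the nucleophilic end of the diazo unit and that N7 would be the electrophilic end. As drawn, from left to right, this step is a 1,3-dipolar cycloaddition of a diazo compound to an alkyne. Partner A is `C[CH:6]=[N+:1]=[N-:7]`, which bears N1, C6 and N7, and partner B is `[CH:4]#[C:2]Cc1ccccc1OC`, which bears C2 and C4.

Let us read the drawing slowly before we go back to that thought. In partner A, C6 carries a methyl group and one hydrogen, N1 is the central nitrogen and N7 is the terminal nitrogen. In partner B, C4 is the terminal alkyne carbon with its hydrogen, and C2 is the internal alkyne carbon, joined through a methylene group to a benzene ring that has a methoxy group ortho to that arm. Two bonds form, C6-C2 and N7-C4, and a five-membered ring closes through C6, N1, N7, C4 and C2. C2-C4 is drawn triple on the left and double on the right, and C6-N1 goes from double to single.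

Now we go back to the forecaster's line of thought. The methyl group on C6 should make that carbon more nucleophilic. The forecaster reasoned that the carbon-carbon interaction would be the dominant one of the pair. It expected C6-C2 to be shorter than N7-C4 at the transition state, and it expected both to stay long at that point. The forecaster judged that the step would be strongly exergonic with two strong sigma bonds forming. It concluded that the transition state should come early on the path. For the barrier the forecaster assumed a moderate electronic climb. The loss of rotational and translational freedom from the prereactive complex should add an entropic cost at room temperature. It concluded that the free energy barrier would combine those two contributions.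

With all of that on the left of the board, we turn to the calculation and take one thing at a time. The path has a single stage.

We start with the carbon-carbon contact and look at both ends of its story. The product ring has C6-C2 at 1.50 Å at the product end of the path, and the saddle point brings us back to C6-C2 at 2.26 Å at the transition state. The forecast of 2.25 Å for C6-C2 turned out 0.01 Å too short, which counts as a hit.

The carbon-nitrogen contact gets the same treatment on the board. Here the product ring carries N7-C4 at 1.42 Å at the product end of the path, while the saddle point shows N7-C4 at 2.32 Å at the transition state. The forecast of 2.40 Å for N7-C4 turned out 0.08 Å too long, which counts as a hit.

Distances are one thing, and we also want to see the electrons, so we agree on terms: by bond order is meant the Wiberg bond order in the IAO basis, by charge the IAO charge, at B3LYP-D3(BJ)/def2-SVP. The bond order of C6-C2 at the transition state, 0.29, and that of N7-C4, 0.26, are about the same. Among the bonds already present in the partners, we see a bond order of 1.30 for C6-N1 at the transition state, a bond order of 2.57 for C2-C4 and a bond order of 2.28 for N1-N7. How far along is the saddle point, then? C6-C2 has covered 29% of the way to its product bond order, and N7-C4 has covered 23% of the way to its product bond order. The two forming bonds have made 26% of their change in bond order on average. The blind forecast that the transition state would be early holds: the saddle point is early.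

What passes between the two molecules on the way up? Partner A has given up 0.10 e of charge at the transition state, and partner B has taken up 0.10 e of charge at the transition state.

Now we leave the geometry and go to the energies, and we write the convention at the top of the board: here the level is ωB97M-V/def2-TZVP//B3LYP-D3(BJ)/def2-SVP in the gas phase, energies are told in free energy (harmonic, 1 M) and a barrier is measured from the complex of the two partners, save where something else is named. We ask what it costs to distort each partner into its shape at the saddle point. The electronic distortion energy of partner B at B3LYP-D3(BJ)/def2-SVP in the gas phase, 11.0 kcal/mol, is smaller than that of partner A, 16.3 kcal/mol. Those costs then meet the interaction between the partners in one balance. The 16.3 kcal/mol of electronic energy to distort partner A, the 11.0 kcal/mol of electronic energy to distort partner B and the electronic interaction energy of -17.2 kcal/mol between them add up to the barrier of 10.1 kcal/mol in electronic energy above the separated molecules at B3LYP-D3(BJ)/def2-SVP in the gas phase.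

Next we look across the whole step, from one minimum to the other, where the calculation gives a -45.6 kcal/mol reaction energy between the minima at the two ends of the path, in free energy (harmonic, 1 M) at ωB97M-V/def2-TZVP//B3LYP-D3(BJ)/def2-SVP in the gas phase. And the climb that this whole discussion has been heading for is a barrier that comes to 23.3 kcal/mol above the complex of the two partners, in free energy (harmonic, 1 M) at ωB97M-V/def2-TZVP//B3LYP-D3(BJ)/def2-SVP in the gas phase. The blind forecast of 23.0 kcal/mol for the barrier in free energy (harmonic, 1 M) above the complex of the two partners at ωB97M-V/def2-TZVP//B3LYP-D3(BJ)/def2-SVP in the gas phase turned out 0.3 kcal/mol too low, which counts as a hit.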